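`C[C:4](C)=[C:2]=O.CC(C)[CH:9]=[O:6]`

Two methyl groups sit on C4 in `C[C:4](C)=[C:2]=O`, and an isopropyl group and one hydrogen sit on C9 in `CC(C)[CH:9]=[O:6]`. The reaction as drawn is `C[C:4](C)=[C:2]=O.CC(C)[CH:9]=[O:6]>>CC(C)[C@@H:9]1[C:4](C)(C)[C:2](=O)[O:6]1`. The step drawn here, read from left to right, is a [2+2] cycloaddition of a ketene with a carbonyl compound to a beta-lactone.

What does each molecule bring to the reaction? The ketene is a chain of three heavy atoms in its reacting part: C4, C2 and the oxygen on C2. A double bond joins C4 to C2, and another double bond joins C2 to that oxygen. C2 carries nothing beyond these two double bonds. C4 carries its two methyl groups and holds no hydrogen. The aldehyde has a double bond between C9 and O6. The isopropyl group is attached to C9 through its central carbon, which bears two methyl groups and one hydrogen.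

Which bonds form? C4-C9 forms, and it joins the carbon with the two methyl groups to the carbonyl carbon of the aldehyde. C2-O6 forms, and it joins the central carbon of the ketene to the aldehyde oxygen. Two bonds form, and each links one atom of the ketene to one atom of the aldehyde.

What becomes of the double bonds between these atoms? C4-C2 drops to a single bond. C9-O6 drops to a single bond. The double bond from C2 to its unlabelled oxygen stands on both sides of the arrow.

What is new in the product? It holds a four-membered lactone ring of C9, C4, C2 and O6, with the carbonyl oxygen on C2 outside the ring. C4 is now a quaternary carbon, and C9 is a stereocentre, drawn as one configuration.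

Both barriers count from the separated molecules, at B3LYP-D3(BJ)/def2-SVP, with geometries and harmonic frequencies of that level, as ideal gases at 298.15 K and 1 atm each; in this class two molecules meet at the saddle point. Added here are the changes in zero-point energy and thermal enthalpy and the entropy term, which is minus the temperature times the change in entropy. In electronic energy 21.7 kcal/mol, in free energy 35.6 kcal/mol: this reaction's correction comes to +13.9 kcal/mol. The entropy term alone comes to +13.3 kcal/mol: at the saddle point two molecules move as one unit, and free motion has turned into vibration. In the 380 reactions counted for this class the median correction is +14.2 kcal/mol, four in five from +13.6 kcal/mol to +15.1 kcal/mol; here it lies inside that range. For a further reaction of the class: its electronic barrier plus 14.2 kcal/mol, margin 0.9 kcal/mol: enough in at least four of five counted reactions. This reaction's own sum, 35.9 kcal/mol, misses the computed 35.6 kcal/mol by 0.3 kcal/mol: inside the margin.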